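`C[S:6][O:8][C@@H:1](C)[C:4]#[C:9]C1OCCO1`

A methyl group and a hydrogen sit on C1, a methyl group sits on S6, a dioxolane ring sits on C9, and C4 carries no group of its own: `C[S:6][O:8][C@@H:1](C)[C:4]#[C:9]C1OCCO1>>C[S@:6](=[O:8])[C:9](C1OCCO1)=[C:4]=[CH:1]C`.

The step drawn here, read from left to right, is a [2,3]-sigmatropic rearrangement of a propargylic sulfenate to an allenyl sulfoxide.

What is the molecule on the left? S6 is bonded to O8, O8 to C1, and C1 to C4, one end of the triple bond C9-C4. C1 is its stereocentre. The dioxolane ring has five atoms, two of them oxygens, and it is attached through the carbon between those oxygens.

What is the molecule on the right? S6 is bonded to C9 and to O8, and O8 has no other partner. C1, C4 and C9 form a chain of two double bonds with C4 in the middle. The stereocentre of this molecule is S6.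

Which bonds are new and which are gone? C9-S6 is the new bond, and C1-O8 is lost. C4-C1 rises to a double bond. O8-S6 rises to a double bond. C9-C4 is triple in the reactant and double in the product.

Reaction energies are differences between the reactant and the product, each at its lowest located minimum; the comparison is of electronic energies in the gas phase; the two levels differ in how the energy is computed, not in the structures: the geometries are those of B3LYP-D3(BJ)/def2-SVP.

From M06-2X/def2-TZVP to ωB97M-V/def2-TZVP this step's reaction energy goes from -1.0 kcal/mol to -3.7 kcal/mol, a shift of -2.7 kcal/mol.

For this class (138 counted steps), the shift has a median of -2.6 kcal/mol, eight of ten from -3.4 kcal/mol to -1.9 kcal/mol; this step is not among those counted; it lies inside that span.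

With a further step of this class in hand, the class's rule gives that step's reaction energy at ωB97M-V/def2-TZVP as the one at M06-2X/def2-TZVP less 2.6 kcal/mol, give or take 0.8 kcal/mol, as far as that span reaches from the median; such a margin covers the move from one level to the other and says nothing of the error left at the second.

On this step: -1.0 kcal/mol less 2.6 kcal/mol gives -3.6 kcal/mol; the value computed at ωB97M-V/def2-TZVP is -3.7 kcal/mol, 0.1 kcal/mol away, inside the margin; taken over unchanged, the value at M06-2X/def2-TZVP would lie 2.7 kcal/mol from the one at ωB97M-V/def2-TZVP.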